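`COC/[CH:1]=[S+:9]/[O-:5].C[C:7]#[C:3]Br`

A methoxymethyl group and one hydrogen sit on C1, and C1 is double-bonded to S9, which carries O5. S9 bears the formal positive charge and O5 the formal negative one. In the other reactant C7 and C3 are the two ends of a triple bond: a methyl group sits on C7 and a bromine atom on C3. Written out, the step is `COC/[CH:1]=[S+:9]/[O-:5].C[C:7]#[C:3]Br>>COC[C@H:1]1[S:9][O:5][C:7](C)=[C:3]1Br`.

Which atoms are bonded in the product that were apart in the reactants? C1 is now bonded to C3, and O5 to C7. So C1-C3 forms and O5-C7 forms, two bonds in the same step. The product is a ring of five atoms, running C1, S9, O5, C7, C3 and back to C1.

What becomes of the multiple bonds? C1-S9 drops to a single bond. C3-C7 goes from a triple bond to a double bond, and this double bond lies inside the ring. S9 and O5 stay bonded to each other, and as drawn they lose their formal charges.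

Where do the groups end up? The bromine atom stays on C3, now bonded to C1, so it lies next to the carbon with the methoxymethyl group. The methyl group stays on C7, now bonded to O5. C1 keeps its hydrogen and, with four different neighbours, is a stereocentre in the product.

And the saddle point between the two sides? The reacting atoms form a ring of five atoms there. How high does it stand?

No structure was relaxed in a solvent: each number there rests on single points at the gas-phase geometries and is set against the gas phase; energies are electronic, at B3LYP-D3(BJ)/def2-SVP, the barrier counted from the complex of the two partners; 0.5 kcal/mol or less counts as about the same. For this ring closure the calculation gives a barrier of 16.1 kcal/mol in the gas phase.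

Acetonitrile raises the barrier by 1.7 kcal/mol in the conductor-like model and raises it by 0.9 kcal/mol in SMD. Toluene raises the barrier by 0.9 kcal/mol in the conductor-like model and raises it by 0.2 kcal/mol in SMD: the second counts as about the same as in the gas phase. Acetonitrile leaves the barrier 0.8 kcal/mol above where toluene leaves it, both in the conductor-like model.

Charges are IAO charges. The labelled atoms are C1, C3, C7, O5 and S9, the atoms of the ring in the product as drawn, and at them C1-C3 and O5-C7 form, C1-S9 drops to a single bond and C3-C7 goes from a triple bond to a double bond. At the transition state the labelled atoms bear 0.28 e less charge, signs aside, than at the reactant end of the path. Of every 100 steps computed alike whose labelled atoms bear over 0.10 e less charge, signs aside, at the transition state, acetonitrile in the conductor-like model lowers the barrier in 30, leaves it about the same in 35 and raises it in 35: this step is one of the 35 with the higher barrier; in SMD acetonitrile raises this step's barrier. With the geometries unchanged, a better level, ωB97M-V/def2-TZVP, gives this step a gas-phase barrier of 23.3 kcal/mol.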